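I begin at the reactant end, where every bond stands as drawn. The step in front of me is `COB(OC)[C:8]1=[CH:7][C@@:4]2(Cl)[C:11](=O)[O:5][C@@H:6]1[CH:9]=[CH:10]2>>O=[C:11]=[O:5].COB(OC)[c:8]1[cH:6][cH:9][cH:10][c:4](Cl)[cH:7]1`. As drawn, from left to right, this step is a retro-Diels-Alder loss of carbon dioxide from the bicyclic adduct of a 2-pyrone and an alkyne.

I read the reactant atom by atom. C4 and C6 are the two bridgeheads. Three bridges join them, each of two atoms: C7 and C8, C10 and C9, C11 and O5. Each ring of the cage has six atoms. C7-C8 and C10-C9 are drawn as double bonds. C11 also carries a carbonyl oxygen, and O5 links C11 to C6. C4 has four bonds to heavy atoms: the chlorine, C7, C10 and C11. C6 is bonded to O5, C8 and C9. C8 carries the boron atom with its two methoxy groups. C6, C7, C9 and C10 each carry one hydrogen.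

Two bonds must break: C4-C11 and C6-O5. Both run to the same bridge, and each bridgehead loses one bond to it. No new pair of atoms joins. O5-C11 rises to a double bond, and those two atoms leave with the carbonyl oxygen as carbon dioxide. The remaining ring has six carbons: C4, C7, C8, C6, C9, C10. The chlorine on C4 and the boron on C8 keep their places, with C7 between them.

I will track those two bonds along the path, and I need a scale for that. Unless something else is named, an energy here is an electronic energy at B3LYP-D3(BJ)/def2-SVP in the gas phase, and a barrier is counted from the minimum at the reactant end of the path. By bond order is meant the Wiberg bond order in the IAO basis, by charge the IAO charge.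

I check C4-C11 and C6-O5: at 5% of the stretch of the path in which the bonds change the electronic energy at B3LYP-D3(BJ)/def2-SVP in the gas phase is 4.1 kcal/mol above the minimum at the reactant end of the path, with C4-C11 at 1.62 Å (bond order 0.82), C6-O5 at 1.61 Å (0.79).

The atoms to watch remain C4, C11, C6 and O5. Where does the transition state lie? The transition state comes at 34% of the stretch of the path in which the bonds change. Judged by how far the bond changes have come, the transition state is early.

How high is it? In the calculation I find a barrier in electronic energy above the minimum at the reactant end of the path at B3LYP-D3(BJ)/def2-SVP in the gas phase that comes to 13.2 kcal/mol. Beside it stands a barrier in electronic energy above the minimum at the reactant end of the path at ωB97M-V/def2-TZVP//B3LYP-D3(BJ)/def2-SVP in the gas phase that comes to 18.2 kcal/mol. The path runs in one stage.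

I return to C4-C11 and C6-O5: at 72% of the stretch of the path in which the bonds change the electronic energy at B3LYP-D3(BJ)/def2-SVP in the gas phase is 7.1 kcal/mol below the minimum at the reactant end of the path, with C4-C11 at 2.17 Å (bond order 0.19), C6-O5 at 2.15 Å (0.10).

The point at 72% of that stretch is not the path's end: its energy stands 48.3 kcal/mol above the minimum at the product end of the path. I end with a reaction energy in electronic energy between the minima at the two ends of the path at B3LYP-D3(BJ)/def2-SVP in the gas phase that comes to -55.4 kcal/mol.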